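Look at `N=[C:3]=[C:4](N)/[CH:5]=[CH:9]/N` with me. What was the forecaster's first thought? The forecaster pictured a closure of the four-carbon chain that runs from C3 through C4 and C5 to C9. The two ends of that chain would meet to give the four-membered ring of `[H]/N=[C:3]1\[C:4](N)=[CH:5][CH:9]1N`. Read the drawings for yourself: C9-C3 forms, and it is the only new bond. C3 starts as the middle carbon of a cumulated unit and ends as a ring carbon that carries an exocyclic imine. One amino group stands on C4, another on C9.

How did the reasoning go on from there? The forecaster reasoned that the cost of the step would be the bending of the cumulated unit at C3 and the pyramidalizing of C9. It thought that a small ring has to be built while the gain from the new bond would still be slight. The forecaster argued that the amino group on C4 should make C3 a poorer partner for C9. It reasoned that the amino group on C9 would stabilize the open chain over the ring. The forecaster concluded that the two groups should hinder the closure somewhat, and it expected a barrier of middling height. The product was thought to give up an extended conjugation, so the forecaster expected little energy to be released, if any. From that balance the forecaster inferred that the transition state should sit midway along the path, and it expected the new bond there to be still long.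

Now to what the calculation gives. Start with geometry, where the reacting atoms form a ring of four atoms at the saddle point. How far apart are the two ends there? The optimised structure has C9-C3 at 2.19 Å at the transition state, against C9-C3 at 1.55 Å at the product end of the path. On that distance, the blind forecast of 2.05 Å for C9-C3 at the transition state was 0.14 Å too short, which counts as a hit.

Next you need an energy, and a convention comes with it: what follows is electronic energy at ωB97M-V/def2-TZVP on geometries from B3LYP-D3(BJ)/def2-SVP in the gas phase wherever nothing else is named, with each barrier counted from the minimum at the reactant end of the path. What does the climb come to? The closure meets a 23.4 kcal/mol barrier in electronic energy above the minimum at the reactant end of the path at ωB97M-V/def2-TZVP//B3LYP-D3(BJ)/def2-SVP in the gas phase. The blind forecast of 24.0 kcal/mol for the barrier in electronic energy above the minimum at the reactant end of the path at ωB97M-V/def2-TZVP//B3LYP-D3(BJ)/def2-SVP in the gas phase was 0.6 kcal/mol too high, which counts as a hit. The two minima are linked by a reaction energy in electronic energy between the minima at the two ends of the path at ωB97M-V/def2-TZVP//B3LYP-D3(BJ)/def2-SVP in the gas phase that comes to -9.6 kcal/mol. At this level, the closure releases more energy than the forecaster expected.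

How much bonding is in place at the top? One note on terms: bond orders are Wiberg bond orders in the IAO basis and charges are IAO charges, at B3LYP-D3(BJ)/def2-SVP. The saddle point shows a C9-C3 bond order of 0.39 at the transition state, and around the ring you find a C4-C3 bond order of 1.30, a C4-C5 bond order of 1.38 and a C5-C9 bond order of 1.30. As for the course of the path, along the path the bonds change in one stage. Measured against the whole change, C9-C3 has made 39% of its change in bond order at the transition state. Where, then, does the saddle point lie along the path? Here is the answer: the blind forecast that the transition state would be central does not hold: the transition state is early.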